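Which groups sit on the reacting atoms? Start from the step as drawn: `c1ccc([C:1]#[N+:2][CH2-:9])cc1.c1cc([C:4]#[CH:8])co1>>c1ccc([C:1]2=[N:2][CH2:9][CH:8]=[C:4]2c2ccoc2)cc1`. The step drawn here, read from left to right, is a 1,3-dipolar cycloaddition of a nitrile ylide to an alkyne.

Take the left-hand molecule, `[CH2-:9][N+:2]#[C:1]c1ccccc1`. What does C1 carry? It carries a phenyl ring and a triple bond to N2. N2 bears a formal positive charge and is joined to C9, a methylene end with a formal negative charge. Now turn to the partner, `[CH:8]#[C:4]c1ccoc1`. C4 and C8 are the two carbons of its triple bond. C8 bears one hydrogen. C4 bears a furan ring, attached through a ring carbon that lies one atom away from the ring oxygen.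

Which bonds change? You can read that off by comparing the two sides. Two bonds form, both between carbons: C1-C4 forms, and C9-C8 forms. C4-C8, a triple bond on the left, drops to a double bond. The triple bond at C1 gives way to a double bond to N2.

And what is new in the product, `[CH:8]1=[C:4](c2ccoc2)[C:1](c2ccccc2)=[N:2][CH2:9]1`? It has a five-membered ring made of C1, N2, C9, C8 and C4. C1 now bears the phenyl ring and the double bond to N2, C4 the furan ring, C8 one hydrogen and C9 two hydrogens, and the formal charges are gone.

The two barriers told here count from the separated molecules; in this class two molecules meet at the saddle point; all at B3LYP-D3(BJ)/def2-SVP, geometries and harmonic frequencies too, as ideal gases at 298.15 K and 1 atm each. Three terms lead from the electronic barrier to the free energy of activation: zero-point energy, thermal enthalpy, and minus the temperature times the entropy, each as a change. A correction of +12.7 kcal/mol leads from this step's barrier of 4.6 kcal/mol in electronic energy to 17.3 kcal/mol in free energy. Two molecules become one unit at the saddle point, so free motion turns into vibration: the entropy term alone comes to +12.3 kcal/mol. Among 167 steps of this class the correction runs from +11.6 kcal/mol to +13.7 kcal/mol in four cases of five, with +12.6 kcal/mol as its median; the step told here lies inside that range. With 12.6 kcal/mol added, the electronic barrier met the barrier in free energy within 1.1 kcal/mol in at least four of five counted steps; the same serves for a further step of the class. Checked on this step itself: 17.2 kcal/mol from the rule, 17.3 kcal/mol from the calculation, a distance of 0.1 kcal/mol, inside the margin.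

How often such an estimate holds was counted on some computed cases of the class; for further cases it may hold less often.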